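Start with what nobody has to calculate: the groups on the reacting atoms. In the nitrile imine `C[N-:2][N+:6]#[C:8]C(F)(F)F`, N2 carries a methyl group and a formal negative charge, N6 carries a formal positive charge, and C8 carries the trifluoromethyl group. In the alkene `C/[CH:3]=[CH:9]\C1OCCO1`, C3 carries a methyl group and C9 a dioxolanyl group, and the two substituents stand cis across the double bond. Each alkene carbon therefore bears one substituent, and the drawing alone cannot tell the two ends apart by count.

What has to be known next is which atoms pair up. Two bonds form on each path, and a ring of five atoms closes from N2, N6, C8, C3 and C9. Path 2 is `C[N-:2][N+:6]#[C:8]C(F)(F)F.C/[CH:3]=[CH:9]\C1OCCO1>>C[N:2]1[N:6]=[C:8](C(F)(F)F)[C@H:9](C2OCCO2)[C@@H:3]1C`: C8-C9 forms and N2-C3 forms. Path 1 is `C[N-:2][N+:6]#[C:8]C(F)(F)F.C/[CH:3]=[CH:9]\C1OCCO1>>C[N:2]1[N:6]=[C:8](C(F)(F)F)[C@@H:3](C)[C@H:9]1C1OCCO1`: C8-C3 forms and N2-C9 forms. On either path the C3-C9 bond drops to a single bond and the N6-C8 bond drops to a double bond.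

Which pairing should carry the lower barrier? From the structures alone the forecaster reasoned that C8 would be the electrophilic end of the dipole, owing to the trifluoromethyl group. The forecaster thought that N2 would be the nucleophilic end. The forecaster argued that the two oxygens would pull on C9 by induction, and that C3 would be the better nucleophile of the alkene, a ranking that is probably mistaken, since that pull and the methyl group on C3 tend to make C9 the more nucleophilic carbon. It reasoned that the dioxolanyl group would need more room than the methyl group, and that N2 would offer it more room than C8. The forecaster expected that path 1 would have the lower barrier.

The level is ωB97M-V/def2-TZVP//B3LYP-D3(BJ)/def2-SVP in the gas phase, the energies are given in electronic energy and a barrier is counted from the separated molecules, unless something else is named. On the barriers, the blind forecast that path 1 would have the lower barrier does not hold: the barrier in electronic energy above the separated molecules at ωB97M-V/def2-TZVP//B3LYP-D3(BJ)/def2-SVP in the gas phase on path 1, 4.7 kcal/mol, and that on path 2, 4.3 kcal/mol, are about the same.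

Two such heights invite a closer look at the saddle points themselves. How far apart are the reacting atoms there? On path 2 the optimised structure has C8-C9 at 2.34 Å and N2-C3 at 2.51 Å at the transition state of path 2. Path 1 shows C8-C3 at 2.39 Å and N2-C9 at 2.44 Å at the transition state of path 1.

A distance is only a proxy, and the next thing to know is how much of each new bond exists at these points. Here by bond order is meant the Wiberg bond order in the IAO basis, at B3LYP-D3(BJ)/def2-SVP. On path 2, C8-C9 stands at 22% of its change in bond order at the transition state of path 2, and N2-C3 stands at 19% of its change in bond order. On path 1, C8-C3 stands at 22% of its change in bond order at the transition state of path 1, and N2-C9 stands at 18% of its change in bond order.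

Can the two barriers be told apart, then? In the calculation, the barrier in electronic energy above the separated molecules at ωB97M-V/def2-TZVP//B3LYP-D3(BJ)/def2-SVP in the gas phase of path 2 and that of path 1 lie 0.4 kcal/mol apart, which counts as about the same. Path 2 and path 1 lie too close to name a winner.

What remains to ask of the structures? Within path 1, the two new bonds can be compared directly: C8-C3 and N2-C9 are about equally far along at the transition state of path 1. And where do the saddle points stand along the reaction coordinate? The transition state is early in both paths.

How do the two products compare with the starting molecules? The reaction energy in electronic energy between the separate, relaxed molecules of the two sides at ωB97M-V/def2-TZVP//B3LYP-D3(BJ)/def2-SVP in the gas phase on path 1, -77.2 kcal/mol, and that on path 2, -77.1 kcal/mol, are about the same.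

One question is left: how do the two barriers look with the method that produced the geometries? The barrier in electronic energy above the separated molecules at B3LYP-D3(BJ)/def2-SVP in the gas phase on path 1, -1.2 kcal/mol, is higher than that on path 2, -2.5 kcal/mol.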